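The groups on and next to the reacting atoms can be read off the labelled reaction: `C=[N:4][C@H:5](C)[C@@H:9](N)[OH:1]>>C=[N:4][C@@H:9](N)[C@H:5](C)[OH:1]`. The bonds that change in this step: a carbon-nitrogen bond forms, a carbon-oxygen bond forms, a carbon-nitrogen bond breaks and a carbon-oxygen bond breaks; the members of its class, steps that start from one molecule, drawn from two public data sets and recomputed here, share this pattern. Membership goes by the changing bonds and by which of them share an atom, not by what else the molecule bears; the largest member has 9 non-hydrogen atoms. The reactant is an open chain, with no ring as drawn. A methylene end is double-bonded to N4, and N4 is singly bonded to C5, so N4 is an imine nitrogen. C5 bears a methyl group and one hydrogen, and it is bonded to C9. C9 bears an amino group, one hydrogen and the hydroxyl oxygen O1, which carries its own hydrogen. Four atoms react: the two neighbouring carbons C5 and C9, the imine nitrogen N4 on C5, and the hydroxyl oxygen O1 on C9. C5 and C9 are both drawn as stereocentres, each with a defined configuration. The step exchanges the two heteroatoms between the two carbons. C5-N4 breaks, C9-O1 breaks, C9-N4 forms and C5-O1 forms. At the saddle point these four atoms form a ring of four atoms, running C5, O1, C9, N4. The product `C=[N:4][C@@H:9](N)[C@H:5](C)[OH:1]` holds two new bonds, C9-N4 and C5-O1: C9 now bears N4, the amino group and one hydrogen, and C5 now bears O1, the methyl group and one hydrogen. In this class one molecule passes through the saddle point; its barriers here are measured from the minimum at the reactant end of the path, at B3LYP-D3(BJ)/def2-SVP, on that level's own geometries and harmonic frequencies, the gas ideal at 1 atm, 298.15 K. A free energy of activation holds more than the electronic barrier: the changes in zero-point energy and thermal enthalpy, and the entropy change times minus the temperature. This step's barrier: 84.2 kcal/mol in electronic energy, 79.1 kcal/mol in free energy; the correction is -5.1 kcal/mol. Taken alone the entropy term amounts to -1.3 kcal/mol; with one molecule, translation is kept and rotation nearly so, and what changes is vibration. The class is counted over 104 steps: their median correction is -4.1 kcal/mol, and four in five of them fall between -5.5 kcal/mol and -2.4 kcal/mol; the step told here lies inside that range. With 4.1 kcal/mol taken off, the electronic barrier met the barrier in free energy within 1.7 kcal/mol in at least four of five counted steps; the same serves for a further step of the class. Here: 80.1 kcal/mol with the median correction, 79.1 kcal/mol by the calculation: 1.0 kcal/mol apart, inside the margin.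

How often such an estimate holds was counted on some computed cases of the class; for further cases it may hold less often.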